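`CO[B:5](OC)[CH2:8][C:6](c1ccc([N+](=O)[O-])cc1)=[O:7]`

Notes on this one, starting from the drawing. B5 carries two methoxy groups and sits on C8, a methylene carbon. C8 is joined to the carbonyl carbon C6, and C6 bears O7 and a phenyl ring with a nitro group in the para position.

The step as drawn: `CO[B:5](OC)[CH2:8][C:6](c1ccc([N+](=O)[O-])cc1)=[O:7]>>CO[B:5](OC)[O:7][C:6](c1ccc([N+](=O)[O-])cc1)=[CH2:8]`.

The step drawn here, read from left to right, is a 1,3-shift of boron from carbon to oxygen in an alpha-boryl ketone.

Reading the two sides, B5-C8 breaks and B5-O7 forms, while C8-C6 rises to a double bond and C6-O7 drops to a single bond.

The forecaster reasoned that the step should run downhill, with the boron-oxygen bond outweighing the boron-carbon bond and the new carbon-carbon double bond conjugated with the aryl ring. It expected the two methoxy groups to blunt the Lewis acidity of B5. The forecaster thought the nitro group would reduce the nucleophilicity of O7. The forecaster pictured a tight ring through B5, C8, C6 and O7 at the transition state, and it judged that this ring should cost energy. The forecaster weighed these costs against the driving force and guessed one value for the barrier and one for the reaction energy.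

Unless something else is named, an energy here is an electronic energy at ωB97M-V/def2-TZVP on geometries from B3LYP-D3(BJ)/def2-SVP in the gas phase, and a barrier is counted from the reactant at its lowest located minimum.

For the climb itself, the calculation gives a 27.8 kcal/mol barrier in electronic energy above the reactant at its lowest located minimum at ωB97M-V/def2-TZVP//B3LYP-D3(BJ)/def2-SVP in the gas phase.

The blind forecast of 22.0 kcal/mol for the barrier in electronic energy above the reactant at its lowest located minimum at ωB97M-V/def2-TZVP//B3LYP-D3(BJ)/def2-SVP in the gas phase was 5.8 kcal/mol too low.

Next question: where does the count start? One molecule stands on each side of the arrow, so the starting point is a minimum of that molecule. The minimum at the reactant end of the path is a starting point of its own, and from there the calculation has a 27.7 kcal/mol barrier in electronic energy above the minimum at the reactant end of the path at ωB97M-V/def2-TZVP//B3LYP-D3(BJ)/def2-SVP in the gas phase.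

Now the same saddle point at other levels. With the saddle point and the minima on both sides kept as optimised at B3LYP-D3(BJ)/def2-SVP, the barrier in electronic energy above the reactant at its lowest located minimum in the gas phase comes to 30.0 kcal/mol at B3LYP-D3(BJ)/def2-SVP, 27.3 kcal/mol at PBE0-D3(BJ)/def2-SVP, 27.4 kcal/mol at PBE0-D3(BJ)/def2-TZVP, 29.8 kcal/mol at ωB97X-D/def2-SVP and 27.8 kcal/mol at ωB97M-V/def2-TZVP.

Taking the geometry's own level as the reference, going from B3LYP-D3(BJ)/def2-SVP to PBE0-D3(BJ)/def2-SVP//B3LYP-D3(BJ)/def2-SVP, in electronic energy in the gas phase, lowers the barrier, counted from the reactant at its lowest located minimum, by 2.7 kcal/mol. With the other basis set on that functional, going from B3LYP-D3(BJ)/def2-SVP to PBE0-D3(BJ)/def2-TZVP//B3LYP-D3(BJ)/def2-SVP, in electronic energy in the gas phase, lowers the barrier, counted from the reactant at its lowest located minimum, by 2.6 kcal/mol. For the third comparison, going from B3LYP-D3(BJ)/def2-SVP to ωB97X-D/def2-SVP//B3LYP-D3(BJ)/def2-SVP, in electronic energy in the gas phase, moves the barrier, counted from the reactant at its lowest located minimum, by 0.2 kcal/mol, which counts as about the same.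

That leaves where the step leads.

The step delivers a -9.7 kcal/mol reaction energy in electronic energy between the minima at the two ends of the path at ωB97M-V/def2-TZVP//B3LYP-D3(BJ)/def2-SVP in the gas phase.

The reference level gives a -10.5 kcal/mol reaction energy in electronic energy between the minima at the two ends of the path at B3LYP-D3(BJ)/def2-SVP in the gas phase.

A further count gives a -10.4 kcal/mol reaction energy in electronic energy between the separate, relaxed molecules of the two sides at ωB97M-V/def2-TZVP//B3LYP-D3(BJ)/def2-SVP in the gas phase.

The blind forecast of -14.0 kcal/mol for the reaction energy in electronic energy between the separate, relaxed molecules of the two sides at ωB97M-V/def2-TZVP//B3LYP-D3(BJ)/def2-SVP in the gas phase was 3.6 kcal/mol too low.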